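`COC(=O)[C:9]1=[C:6](F)[O:4][C:2](=[O:5])[C:7]1=[O:10]`

Do O4-C2 and C2-C7 both have to break in `COC(=O)[C:9]1=[C:6](F)[O:4][C:2](=[O:5])[C:7]1=[O:10]>>COC(=O)[C:9]([C:6](F)=[O:4])=[C:7]=[O:10].[C-:2]#[O+:5]`, and does any new bond have to form?

The step drawn here, read from left to right, is a loss of carbon monoxide from a furan-2,3-dione to an alpha-oxoketene.

Yes, both of those bonds break, and no two atoms that stand apart on the left end up joined on the right. On the left is a single molecule, a five-membered ring of C9, C6, O4, C2 and C7. C9 bears the methyl ester group, C6 bears the fluorine, C7 bears the ketone oxygen O10, and C2 bears the carbonyl oxygen O5, with O4 as the ring oxygen between C2 and C6. C9 and C6 share the ring's double bond. On the right stand two molecules. One is `[C-:2]#[O+:5]`, carbon monoxide, made of C2 and O5 alone, with a formal negative charge on C2 and a formal positive charge on O5. The other is the open-chain `COC(=O)[C:9](=[C:7]=[O:10])[C:6](=[O:4])F`, in which C9 carries the methyl ester group, the acyl fluoride carbon C6 and the ketene carbon C7. O4 now stands on C6 as a carbonyl oxygen, and O10 stands on C7. Among the bonds that stay, O4-C6 rises to a double bond, C7-C9 rises to a double bond, and C9-C6 drops to a single bond. C2-O5 rises to a triple bond.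

The two levels differ in how the energy is computed, not in the structures: the geometries are those of B3LYP-D3(BJ)/def2-SVP; by reaction energy is meant the difference between the separate, relaxed molecules of the two sides; the comparison is of electronic energies in the gas phase. This step's reaction energy reads 1.1 kcal/mol at B3LYP/def2-SVP and 4.0 kcal/mol at B3LYP-D3(BJ)/def2-SVP: the reaction energy shifts by +2.9 kcal/mol. For this class (350 counted steps), the median shift is +3.0 kcal/mol and eight of ten fall between +2.6 kcal/mol and +3.2 kcal/mol; this step is among those counted and lies inside that span. On a further step of the class, add 3.0 kcal/mol to its reaction energy at B3LYP/def2-SVP to estimate the one at B3LYP-D3(BJ)/def2-SVP, usually to within 0.4 kcal/mol, as far as that span reaches from the median; that margin is on the change of level alone. Applied to this step, the rule turns 1.1 kcal/mol into 4.1 kcal/mol (plus 3.0 kcal/mol), where B3LYP-D3(BJ)/def2-SVP gives 4.0 kcal/mol, 0.1 kcal/mol away, inside the margin.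

How often such an estimate holds was counted on some computed cases of the class; for further cases it may hold less often.

On the same geometries the more reliable ωB97M-V/def2-TZVP gives this step a reaction energy of -2.3 kcal/mol. In electronic energy the step is therefore downhill, not uphill.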